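`C[CH:5]1[C:8](=O)[O:6][C:4]1=O`

C5 bears a methyl group and one hydrogen and stands between two carbonyl carbons, C4 and C8, each with its own doubly bonded oxygen. O6 links those same two carbons, which closes a four-membered ring in the cyclic anhydride `C[CH:5]1[C:8](=O)[O:6][C:4]1=O`. The step as drawn is `C[CH:5]1[C:8](=O)[O:6][C:4]1=O>>C[CH:5]=[C:8]=O.O=[C:4]=[O:6]`.

In this step, as in every member of its class, a carbon-carbon bond breaks, a carbon-oxygen bond breaks, a carbon-carbon single bond becomes a double bond and a carbon-oxygen single bond becomes a double bond; the members are steps that start from one molecule, all from two public data sets and recomputed here. Membership goes by the changing bonds and by which of them share an atom, not by what else the molecule bears; the largest member has 9 non-hydrogen atoms.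

Which bonds change, and between which atoms? C5-C4 breaks and C8-O6 breaks, and these two bonds lie opposite each other in the ring. C5-C8 rises to a double bond, and C4-O6 rises to a double bond. At the saddle point C4, C5, C8 and O6 form a ring of four atoms.

What stands at the end of the step? The ring is gone, and two molecules stand in its place. C4 now bears two doubly bonded oxygens, O6 among them, in carbon dioxide, `O=C=O`. C8 now bears double bonds to C5 and to its oxygen in methylketene, `C[CH:5]=[C:8]=O`, and C5 carries that double bond beside its methyl group and hydrogen.

Gas phase, electronic energies, barriers from the minimum at the reactant end of the path; the geometries come from B3LYP-D3(BJ)/def2-SVP.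

34.4 kcal/mol at B3LYP/def2-SVP, 33.7 kcal/mol at B3LYP-D3(BJ)/def2-SVP: this step's barrier moves by -0.7 kcal/mol between the two. That move has a median of -0.5 kcal/mol in its class (99 steps computed alike) and runs from -0.8 kcal/mol to -0.2 kcal/mol in eight of ten: this step lies inside that span. To estimate the barrier at B3LYP-D3(BJ)/def2-SVP of a next step computed alike, take its barrier at B3LYP/def2-SVP, add the median of the class and keep 0.3 kcal/mol as allowance; eight of ten or more of the counted steps lay inside. This step's own two misses: 0.7 kcal/mol with nothing added, 0.2 kcal/mol with the median added (33.9 kcal/mol against 33.7 kcal/mol); the second is within the allowance. This step is one of the 99 steps counted.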